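Question: what does this step do to the bonds of its four-membered ring, and where does its barrier stand among those of its class?

In `CO[C@@H:9]1[CH:2]=[C:8](c2ccccn2)[C:6]1=O>>CO/[CH:9]=[CH:2]/[C:8](c1ccccn1)=[C:6]=O`, C9 carries a methoxy group and one hydrogen, C2 carries one hydrogen, C8 carries a pyridyl group joined through the ring carbon next to the nitrogen, and C6 carries the ketone oxygen. As drawn, from left to right, this step is an electrocyclic ring opening of a cyclobutenone to a vinylketene.

The reactant holds a four-membered ring of carbon atoms, with one ring double bond and one ketone group. C6 and C9 are ring neighbours joined by a single bond, and C9 is the one saturated ring atom and the one stereocentre. The ring double bond runs between C8 and C2, and the pyridyl group stands on C8, directly beside the ketone carbon C6.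

C6-C9 breaks, which opens the ring, and it is the one bond lost in this step. C6-C8 rises to a double bond, C2-C9 rises to a double bond, and C8-C2 drops to a single bond. Every substituent stays on its carbon, and the pyridine ring and the carbon-oxygen bond of the ketone are drawn alike on both sides.

New in the product is an open chain: C6, now bound to two atoms, stands at the centre of a cumulated unit of two double bonds running from C8 through C6 to the oxygen. C9 bears its methoxy group on the new double bond to C2, drawn trans, with the methoxy group and C8 on opposite sides, and the stereocentre at C9 is gone.

Geometries from B3LYP-D3(BJ)/def2-SVP; on them electronic energies in the gas phase, barriers from the reactant at its lowest located minimum. From M06-2X/def2-TZVP to ωB97M-V/def2-TZVP this step's barrier goes from 24.1 kcal/mol to 25.3 kcal/mol: by +1.2 kcal/mol. That move has a median of +0.8 kcal/mol in its class (578 steps computed alike) and runs from +0.4 kcal/mol to +1.2 kcal/mol in eight of ten: this step lies at the upper edge of that span. The barrier at M06-2X/def2-TZVP with the class's median added came within 0.4 kcal/mol of the barrier at ωB97M-V/def2-TZVP in eight of ten or more of these steps: allow for as much on a next step of the class. This step's own sum, 24.9 kcal/mol, misses its barrier at ωB97M-V/def2-TZVP by 0.4 kcal/mol: within the allowance.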